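`C[O:2][C@@:8]1(CC(F)(F)F)[N:6]=[N:1]1`

Your bonds to watch are C8-N6 and C8-N1, here in the reaction as drawn: `C[O:2][C@@:8]1(CC(F)(F)F)[N:6]=[N:1]1>>C[O:2][C:8]CC(F)(F)F.[N:6]#[N:1]`. As drawn, from left to right, this step is a loss of dinitrogen from a diazirine to a carbene.

What has to be made and what has to be broken? Both of those bonds break, and the product side shows no new bond between atoms that were apart. What stands on the left? One molecule, `C[O:2][C:8]1(CC(F)(F)F)[N:6]=[N:1]1`, built on a ring of three atoms. Which atoms make up that ring? C8, N6 and N1, with a double bond joining N6 to N1 and a single bond from each of them to C8. What else sits on C8? Two groups: a methoxy group, bound through O2, and a methylene carrying a trifluoromethyl group. On the right you have two separate molecules. One is `[N:6]#[N:1]`, in which a triple bond joins N6 and N1, and each nitrogen has its partner as its sole neighbour. The other is the carbene `C[O:2][C:8]CC(F)(F)F`, in which C8 has two neighbours, O2 and the methylene carbon.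

A reaction energy is the difference between the separate, relaxed molecules of the two sides; all energies are electronic energies in the gas phase; both levels are run on one set of geometries, from B3LYP-D3(BJ)/def2-SVP. From B3LYP/def2-SVP to B3LYP-D3(BJ)/def2-SVP this step's reaction energy goes from 3.4 kcal/mol to 6.4 kcal/mol; the shift is +3.0 kcal/mol. For this class (107 counted steps), the shift has its median at +3.3 kcal/mol; +2.5 kcal/mol to +4.5 kcal/mol holds eight of ten; among those counted, this step lies inside that span. For a further step of this class, the estimate of the reaction energy at B3LYP-D3(BJ)/def2-SVP is the value at B3LYP/def2-SVP plus 3.3 kcal/mol, give or take 1.2 kcal/mol, as far as that span reaches from the median; such a margin covers the move from one level to the other and says nothing of the error left at the second. Applied to this step, the rule turns 3.4 kcal/mol into 6.7 kcal/mol (plus 3.3 kcal/mol), where B3LYP-D3(BJ)/def2-SVP gives 6.4 kcal/mol, 0.3 kcal/mol away, inside the margin. With the geometries unchanged, a better level, ωB97M-V/def2-TZVP, gives this step a reaction energy of +0.1 kcal/mol.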